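`FC(F)(F)[C:2]#[N+:6][O-:1].C[C:7](c1ncco1)=[O:8]>>C[C@:7]1(c2ncco2)[O:1][N:6]=[C:2](C(F)(F)F)[O:8]1`

`[CH:2]#[N+:6][O-:1].C[C:7](c1ncco1)=[O:8]>>C[C@:7]1(c2ncco2)[O:1][N:6]=[CH:2][O:8]1`

Taken from left to right as drawn, the one reaction is a 1,3-dipolar cycloaddition of a nitrile oxide to a carbonyl group and so is the other.

One change between the two drawings: the trifluoromethyl member has a trifluoromethyl group on C2, and the hydrogen member has a hydrogen there. The rest of these notes applies to both. Left-hand side: two separate molecules. One is the nitrile oxide, a chain of C2, N6 and O1, with C2 triple-bonded to N6, a formal plus on N6 and a formal minus on O1. The other is the carbonyl compound, with C7 double-bonded to O8; C7 also carries a methyl group and a five-membered ring holding one nitrogen and one oxygen. Right-hand side: one molecule. Its new ring has five atoms, running C7, O1, N6, C2, O8 and back to C7, and the formal charges are gone. Two bonds form: C2-O8 and O1-C7. Nothing breaks outright as drawn, but C2-N6 drops to a double bond and O8-C7 drops to a single bond. Note for later: the changed group stands directly on C2 on both sides, and C2 is itself an atom whose bonds change. On the left, C2 is the end of the nitrile oxide chain; on the right, it is a ring atom between N6 and O8.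

In the solvent model no structure is relaxed again: reactants and products stand as optimised in the gas phase; only the medium changes; the reaction energies stay electronic and at B3LYP-D3(BJ)/def2-SVP; a reaction energy is, for both members, the difference between the separate, relaxed molecules of the two sides, left-hand side subtracted from right-hand side; reaction energies are ranked with their signs, the more negative being the lower, and not ranked at 1.0 kcal/mol or less apart.

In the gas phase the reaction energy of the trifluoromethyl member is -30.5 kcal/mol and that of the hydrogen member -28.0 kcal/mol; the two differ by 2.5 kcal/mol, with the trifluoromethyl member the lower.

The trifluoromethyl member's reaction energy in a conductor-like polarizable continuum model of acetonitrile amounts to -28.2 kcal/mol, the hydrogen member's to -25.3 kcal/mol, so that the trifluoromethyl member lies 2.9 kcal/mol lower.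

The difference, the hydrogen member's reaction energy less the trifluoromethyl member's, is what a formal exchange would cost or give: the hydrogen member's reaction forwards together with the trifluoromethyl member's backwards.

As the medium changes, the trifluoromethyl member's reaction energy shifts by +2.3 kcal/mol, the hydrogen member's by +2.7 kcal/mol; the difference reads +2.5 kcal/mol in the gas phase and +2.9 kcal/mol in the conductor-like model of acetonitrile and so changes by 0.4 kcal/mol.

From 42 reactions of this class 42 pairs were formed and counted: a reaction energy shifts by 2.7 kcal/mol in the median, a difference by 0.4 kcal/mol (sizes only); eight in ten differences change by 0.7 kcal/mol at most; 40 pairs can be ranked in the gas phase, and in the conductor-like model of acetonitrile the ranking is unchanged in 37, reversed in none and lost, as too close, in 3; this pair was itself counted.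

For a pair of the class that was not counted, the difference in the gas phase serves as the estimate in the conductor-like model of acetonitrile, to within 0.7 kcal/mol eight times out of ten; the ranking is kept in 37 of 40 ranked pairs; the 0.4 kcal/mol of a difference compares with 2.7 kcal/mol for a reaction energy on its own: at least double; the 0.7 kcal/mol reflects how the differences scatter, not how accurate the continuum model is.

For this pair the rule is off by 0.4 kcal/mol, a miss within the 0.7 kcal/mol that covers eight pairs in ten; the trifluoromethyl member stays the lower member, in the gas phase and in the conductor-like model of acetonitrile.

How often such an estimate holds was counted on some computed cases of the class; for further cases it may hold less often.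

On the same geometries the more reliable ωB97M-V/def2-TZVP gives gas-phase reaction energies of -39.5 kcal/mol for the trifluoromethyl member and -35.8 kcal/mol for the hydrogen member.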